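What has to be made and what has to be broken in `N#Cc1ccc([N:7]=[N+:1]=[N-:5])cc1.C1CC1[C:8]#[CH:9]>>N#Cc1ccc(-[n:7]2[n:1][n:5][c:8](C3CC3)[cH:9]2)cc1`? N7-C9 and N5-C8 are the two bonds that form, and nothing is drawn as breaking: N1 stays joined to N5, and C9 stays joined to C8. N7 carries the ring with the cyano group, C8 carries the three-membered carbon ring, and C9 keeps its hydrogen. The product has a five-membered ring of N7, N1, N5, C8 and C9. As drawn, from left to right, this step is a 1,3-dipolar cycloaddition of an azide to an alkyne.

Before any number, a sceptic has to ask where the structures come from. The saddle point and the minima on both sides were optimised at B3LYP-D3(BJ)/def2-SVP, and every other level named here is a single point on those geometries. Two questions stay open. How high is the barrier at each level, and how far does each value lie from the value at the geometry's own level? Energies are given in electronic energy at B3LYP-D3(BJ)/def2-SVP in the gas phase and a barrier is counted from the separated molecules, unless something else is named.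

What does the geometry's own level give? The calculation finds a barrier that comes to 14.2 kcal/mol above the separated molecules, in electronic energy at B3LYP-D3(BJ)/def2-SVP in the gas phase. The step as a whole carries a -71.5 kcal/mol reaction energy between the separate, relaxed molecules of the two sides, in electronic energy at B3LYP-D3(BJ)/def2-SVP in the gas phase.

Can that barrier be quoted with its level left unnamed? Each further level has to be checked in turn. The next single point shows a barrier that comes to 19.4 kcal/mol above the separated molecules, in electronic energy at B3LYP/def2-SVP//B3LYP-D3(BJ)/def2-SVP in the gas phase. For the two sides of the step it shows a -65.7 kcal/mol reaction energy between the separate, relaxed molecules of the two sides, in electronic energy at B3LYP/def2-SVP//B3LYP-D3(BJ)/def2-SVP in the gas phase. With B3LYP-D3(BJ)/def2-SVP as the reference, B3LYP/def2-SVP//B3LYP-D3(BJ)/def2-SVP gives a barrier, counted from the separated molecules, that is 5.2 kcal/mol higher, in electronic energy in the gas phase.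

What of another functional on the same basis set? Here the saddle point stands at a barrier that comes to 14.3 kcal/mol above the separated molecules, in electronic energy at PBE0-D3(BJ)/def2-SVP//B3LYP-D3(BJ)/def2-SVP in the gas phase. The two sides are separated by a -80.6 kcal/mol reaction energy between the separate, relaxed molecules of the two sides, in electronic energy at PBE0-D3(BJ)/def2-SVP//B3LYP-D3(BJ)/def2-SVP in the gas phase. With B3LYP-D3(BJ)/def2-SVP as the reference, PBE0-D3(BJ)/def2-SVP//B3LYP-D3(BJ)/def2-SVP moves the barrier, counted from the separated molecules, by no more than 0.1 kcal/mol, in electronic energy in the gas phase: the two values count as about the same.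

Two levels remain, and each has a basis set of its own. The first of them yields a barrier that comes to 22.9 kcal/mol above the separated molecules, in electronic energy at M06-2X/def2-TZVP//B3LYP-D3(BJ)/def2-SVP in the gas phase. Its figure for the two sides is a -68.1 kcal/mol reaction energy between the separate, relaxed molecules of the two sides, in electronic energy at M06-2X/def2-TZVP//B3LYP-D3(BJ)/def2-SVP in the gas phase. With B3LYP-D3(BJ)/def2-SVP as the reference, M06-2X/def2-TZVP//B3LYP-D3(BJ)/def2-SVP gives a barrier, counted from the separated molecules, that is 8.7 kcal/mol higher, in electronic energy in the gas phase.

The last single point returns a barrier that comes to 19.9 kcal/mol above the separated molecules, in electronic energy at ωB97X-D/6-311+G(d,p)//B3LYP-D3(BJ)/def2-SVP in the gas phase. Between the two sides stands a -72.1 kcal/mol reaction energy between the separate, relaxed molecules of the two sides, in electronic energy at ωB97X-D/6-311+G(d,p)//B3LYP-D3(BJ)/def2-SVP in the gas phase. With B3LYP-D3(BJ)/def2-SVP as the reference, ωB97X-D/6-311+G(d,p)//B3LYP-D3(BJ)/def2-SVP gives a barrier, counted from the separated molecules, that is 5.7 kcal/mol higher, in electronic energy in the gas phase.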